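Reaction to keep straight for later: `Fc1c(F)c(F)c([C@@H:4]2[CH2:7][C:9](c3ccccc3)=[N:5]2)c(F)c1F>>Fc1c(F)c(F)c(/[CH:4]=[N:5]\[C:9](c2ccccc2)=[CH2:7])c(F)c1F`.

Bonds to account for: C7-C4 breaks, and it is the one bond that breaks. No pair of atoms that starts unbonded ends up bonded. C7-C9 rises to a double bond, N5-C4 rises to a double bond, and C9-N5 drops to a single bond. Those three stay between the same atoms and change only in order. No hydrogen moves and no substituent moves, so the reactant and the product are isomers.

The starting molecule is `Fc1c(F)c(F)c([C@@H]2CC(c3ccccc3)=N2)c(F)c1F`, and the product is `C=C(/N=C\c1c(F)c(F)c(F)c(F)c1F)c1ccccc1`.

The step drawn here, read from left to right, is a four-electron ring opening of a 1-azetine.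

Walk round the reactant's ring as drawn: C4 to C7, C7 to C9, C9 to N5, N5 back to C4. That makes a four-membered ring of three carbons and one nitrogen, and its one double bond is C9-N5. Cutting C7-C4 opens this ring, and the four atoms end up as a chain running C4, N5, C9, C7. The chain has a double bond at each end of it, N5-C4 on one side and C7-C9 on the other, and the single bond C9-N5 joins the two. Nitrogen is an inner atom of the chain, and the product has no ring left among the reacting atoms.

Now the groups, atom by atom. C4 bears one hydrogen and a pentafluorophenyl ring, with fluorine on all five free ring positions. In the reactant, C4 has four different neighbours, which makes it the stereocentre of the molecule; in the product it is the imine carbon, still with its hydrogen and its pentafluorophenyl ring. C7 is the ring's methylene, with two hydrogens and no other substituent, and it ends as the methylene end of the chain. C9 bears an unsubstituted phenyl ring on both sides of the reaction. N5 carries no substituent at all: its only neighbours are C4 and C9, in the reactant and in the product alike. So the two aryl rings stand on C4 and C9, the two atoms flanking N5, and the breaking bond C7-C4 has the fluorinated ring on one of its atoms and two hydrogens on the other.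

A bond's progress is the share made of its change in Wiberg bond order from end to end of the path; the energies, electronic, in the gas phase, at B3LYP-D3(BJ)/def2-SVP, count from the minimum at the reactant end of the path. The barrier comes to 35.8 kcal/mol, the reaction energy to -2.0 kcal/mol. The saddle point has C7-C4 at 2.16 Å (bond order 0.52). The breaking bond has come 49% of its way at the saddle point; the 284 steps of its class computed alike show a median of 46%, eight of ten between 44% and 50%: this step lies at the upper edge of that span, within a point of its end. Cut in two at their median reaction energy, -6.2 kcal/mol, these steps part so: the more downhill half has its saddle points at a median of 45%, the other half at 47%: in this class the bonds have come less far at the saddle points of the more downhill steps; this step is of the less downhill half. Three classes computed alike, in the order of their median reaction energies, each with that median and with the median of how far the bonds have come at its saddle points: a 1,3-dipolar cycloaddition of an azimine to an alkyne, 158 steps: -51.5 kcal/mol, 30%; a transfer of two hydrogens from formic acid to an imine, drawn as one step, 37 steps: -17.3 kcal/mol, 50%; this step's class, 284 steps: -6.2 kcal/mol, 46%. On a next step of this step's class allow for 4 points to either side of the class's median: eight of ten or more of its steps lie within that; less far the more downhill that next step is. On the same geometries the more reliable ωB97M-V/def2-TZVP gives this step a barrier of 40.7 kcal/mol and a reaction energy of +2.8 kcal/mol. In electronic energy the step is therefore uphill, not downhill. At ωB97M-V/def2-TZVP the median reaction energy for this step's class would be about -1 kcal/mol in place of -6.2 kcal/mol.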